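I begin at the reactant end, with the left side of the drawing in front of me. The whole reaction, with its labels, is `CCC[N+:9](=[CH2:10])[CH-:3]/[CH:6]=[C:5](/C)[CH3:2]>>CCC[N:9]([CH3:10])/[CH:3]=[CH:6]\[C:5](C)=[CH2:2]`. The step drawn here, read from left to right, is a [1,6] shift of hydrogen from a methyl group, cis to the dipole on the far carbon of the vinyl group, to the methylene end of a vinyl azomethine ylide, giving an N-methyl-1-aminodiene.

I read the left side atom by atom. N9 carries the positive charge. It holds a propyl group, a double bond to the methylene carbon C10, and a single bond to C3. C3 carries the negative charge and one hydrogen. C3 is joined to C6, and C6 is double-bonded to C5. C5 holds two methyl groups. One of them is C2, and H2 is bonded to C2.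

Now the right side. C10 is a methyl carbon on a neutral N9. C3 and C6 are double-bonded. C5 and C2 are double-bonded, and C5 keeps its other methyl group. The formal charges on N9 and C3 are gone.

I write the changes down, one at a time. H2-C10 forms. H2-C2 breaks. Those are the two bonds at the moving hydrogen. The chain answers as well. C2-C5 rises to a double bond. C6-C3 rises to a double bond. C5-C6 drops to a single bond. N9-C10 drops to a single bond. The chain from C2 to C10 runs through C5, C6, C3 and N9, six atoms in all. That count is settled, and I move on.

I fix my terms now. Unless something else is named, barriers are counted from the minimum at the reactant end of the path and given in electronic energy, in the gas phase, at B3LYP-D3(BJ)/def2-SVP. By bond order is meant the Wiberg bond order in the IAO basis. I take the path as it comes. The path runs in one stage.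

I look at H2 and its two carbons, C2 and C10. In the calculation, 25% into the stretch of the path in which the bonds change, the electronic energy at B3LYP-D3(BJ)/def2-SVP in the gas phase stands at 2.7 kcal/mol above the minimum at the reactant end of the path; H2-C10 is 1.74 Å long (bond order 0.17), H2-C2 is 1.16 Å long (0.76).

Where does the transition state lie? The transition state lies at 43% of the stretch of the path in which the bonds change.

How high is it? The calculation gives a 4.1 kcal/mol barrier at B3LYP-D3(BJ)/def2-SVP in the gas phase, in electronic energy, above the minimum at the reactant end of the path. Beside it stands a 6.7 kcal/mol barrier at ωB97M-V/def2-TZVP//B3LYP-D3(BJ)/def2-SVP in the gas phase, in electronic energy, above the minimum at the reactant end of the path.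

How far have H2-C10 and H2-C2 moved in bond order at that point? At the transition state the two forming and breaking bonds stand, on average, at 35% of their change in bond order; under 40% counts as early and over 60% as late, so it is early; the per cent of the stretch measures something else, the place on the way.

I turn back to C10 and C2, with H2 between them. On the computed path, 77% into the stretch of the path in which the bonds change, the electronic energy at B3LYP-D3(BJ)/def2-SVP in the gas phase stands at 10.7 kcal/mol below the minimum at the reactant end of the path; H2-C10 is 1.12 Å long (bond order 0.83), H2-C2 is 1.76 Å long (0.11). At 77% of that stretch the path is not yet at its end: the energy there lies 11.3 kcal/mol above the minimum at the product end of the path. The whole step has a reaction energy of -22.0 kcal/mol at B3LYP-D3(BJ)/def2-SVP in the gas phase, in electronic energy, between the minima at the two ends of the path.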